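B: How high is the barrier for this step: `COC(=O)c1cc2c(Oc3cc4cc[nH]c4cc3)nc[n:2]n2c1.C(=O)([CH2:8][Cl:1])NC>>C([CH2:8][n+:2]1cnc(c2cc(C(=O)OC)cn21)Oc1cc2cc[nH]c2cc1)(NC)=O.[Cl-:1]`?

A: What happens here is a displacement of halide from an alkyl halide by a pyridine-type ring nitrogen.

B: Which bonds have to change?

A: One bond forms and one breaks: N2-C8 forms, C8-Cl1 breaks. In the product, N2 carries a formal positive charge and Cl1 is chloride.

B: What stands around the reacting atoms?

A: N2 has two neighbours, a ring carbon bearing hydrogen and the nitrogen shared by the fused rings. C8 carries Cl1, two hydrogens and the amide carbonyl carbon.

B: Does the ester group or the aryloxy group sit next to N2?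

A: Neither does. Both stand on other ring carbons.

B: What are the reference lengths for the two bonds?

A: For comparison, the computation gives a C8-Cl1 length of 1.79 Å in the path's first minimum and N2-C8 at 1.46 Å at the product end of the path.

B: And how long are the two bonds at the transition state?

A: The optimised structure has N2-C8 measuring 1.91 Å and C8-Cl1 at 2.39 Å at the saddle point.

B: How far has each bond changed there?

A: To be clear, charges and Wiberg bond orders were taken from GFN2-xTB. They give N2-C8 with a bond order of 0.40 at the transition state and C8-Cl1 with a bond order of 0.46.

B: Which partner gives electrons, and which takes them?

A: In the calculation, the substrate has given up charge at the transition state, and the chloroacetamide has taken up charge at the saddle point.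

B: Back to my question: how high is it?

A: The energies and geometries come from a neural network potential named OrbMol v2. Note that the zero is the partners' complex, in gas-phase electronic energy, unless noted. For this step the calculation returns a barrier of 45.3 kcal/mol. The barrier rests on one initial conformer. The potential approximates ωB97M-V in def2-TZVPD.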